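Which groups sit on or next to the reacting atoms of `CC(C)[C@@H:3]1[C:6](C)=[CH:2][C:5]1=O>>CC(C)/[CH:3]=[C:6](\C)[CH:2]=[C:5]=O`? On the left, C3 is a stereocentre that bears an isopropyl group and a hydrogen, C6 bears a methyl group, C2 bears a hydrogen, and C5 bears the carbonyl oxygen.

As drawn, from left to right, this step is an electrocyclic ring opening of a cyclobutenone to a vinylketene.

How are these atoms joined in the reactant? C3, C6, C2 and C5 make up a ring of four carbon atoms. C2 and C6 share the double bond of the ring. C5 is the carbonyl carbon, bonded to C2 on one side and to C3 on the other, and its oxygen stands outside the ring. C3 is the saturated carbon of the ring, and it links C5 to C6 by two single bonds.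

Which bonds change? Four bonds between these atoms change, and one of them breaks. C5-C3 breaks, and the ring is open. C5-C2 rises to a double bond. C6-C3 rises to a double bond. C2-C6 drops to a single bond. No bond joins two atoms that were apart in the reactant.

Which groups take part in these changes? The isopropyl group, the methyl group and the carbonyl oxygen stay on the atoms that bore them, and none of their bonds stands among the four.

What is new in the product? It is an open chain that runs from C3 through C6 and C2 to C5. C5 is now the central carbon of a ketene end, and C3 is an alkene carbon in place of the stereocentre. The isopropyl group and the methyl group are drawn cis across C3-C6.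

Both barriers are electronic energies in the gas phase, counted from the reactant at its lowest located minimum, on geometries from B3LYP-D3(BJ)/def2-SVP.

+2.7 kcal/mol: by so much this step's barrier moves from B3LYP-D3(BJ)/def2-SVP, 26.6 kcal/mol, to ωB97M-V/def2-TZVP, 29.3 kcal/mol.

That move has a median of +3.4 kcal/mol in its class (578 steps computed alike) and runs from +2.4 kcal/mol to +4.4 kcal/mol in eight of ten: this step lies inside that span.

For a next step of this class computed alike: add the class's median to the barrier at B3LYP-D3(BJ)/def2-SVP and allow for 1.0 kcal/mol: so near the sum came to the barrier at ωB97M-V/def2-TZVP in eight of ten or more of these steps.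

On this step itself 26.6 kcal/mol with the median added gives 30.0 kcal/mol, 0.7 kcal/mol from the 29.3 kcal/mol at ωB97M-V/def2-TZVP: within that allowance.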